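In `CC[S@:7](=O)[O:5][CH2:2][C:9]#[C:3]c1ccc(C)cc1`, the sulfur atom S7 carries an ethyl group, a doubly bonded oxygen and the oxygen O5. O5 is bonded to the methylene carbon C2, and C2 is joined to the alkyne carbon C9. The other alkyne carbon, C3, bears a para-methylphenyl ring. The step is drawn as `CC[S@:7](=O)[O:5][CH2:2][C:9]#[C:3]c1ccc(C)cc1>>CC[S:7](=O)(=[O:5])[C:3](c1ccc(C)cc1)=[C:9]=[CH2:2]`. The step drawn here, read from left to right, is a [2,3] rearrangement of a propargyl sulfinate to an allenyl sulfone. C3-S7 forms and C2-O5 breaks. C9-C2 rises to a double bond, and O5-S7 rises to a double bond. C3-C9 is drawn triple on the left and double on the right. At the saddle point, the reacting atoms form a ring of five atoms: C2, O5, S7, C3 and C9.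

This saddle point and the minima on both sides were optimised at B3LYP-D3(BJ)/def2-SVP in the gas phase, and every other level here is a single point on those geometries. How high is the barrier at the level of the geometries, and what is the reaction energy there? What does each other level give for these two quantities, and how far does each barrier stand from the first value? Unless something else is named, barriers are counted from the reactant at its lowest located minimum and given in electronic energy, in the gas phase, at B3LYP-D3(BJ)/def2-SVP. The calculation gives a 33.3 kcal/mol barrier at B3LYP-D3(BJ)/def2-SVP in the gas phase, in electronic energy, above the reactant at its lowest located minimum. The two ends of the step are separated by a reaction energy of 1.0 kcal/mol at B3LYP-D3(BJ)/def2-SVP in the gas phase, in electronic energy, between the reactant and the product, each at its lowest located minimum.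

The first single point returns a 34.3 kcal/mol barrier at ωB97X-D/def2-SVP//B3LYP-D3(BJ)/def2-SVP in the gas phase, in electronic energy, above the reactant at its lowest located minimum. The step then comes out with a reaction energy of 0.2 kcal/mol at ωB97X-D/def2-SVP//B3LYP-D3(BJ)/def2-SVP in the gas phase, in electronic energy, between the reactant and the product, each at its lowest located minimum. A change of basis set yields a 33.8 kcal/mol barrier at ωB97X-D/6-311+G(d,p)//B3LYP-D3(BJ)/def2-SVP in the gas phase, in electronic energy, above the reactant at its lowest located minimum. The two ends are then separated by a reaction energy of -1.8 kcal/mol at ωB97X-D/6-311+G(d,p)//B3LYP-D3(BJ)/def2-SVP in the gas phase, in electronic energy, between the reactant and the product, each at its lowest located minimum. With B3LYP-D3(BJ)/def2-SVP as the reference, ωB97X-D/6-311+G(d,p)//B3LYP-D3(BJ)/def2-SVP moves the barrier, counted from the reactant at its lowest located minimum, by no more than 0.5 kcal/mol, in electronic energy in the gas phase: the two values count as about the same.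

The next pair of levels begins with a 35.4 kcal/mol barrier at M06-2X/6-31G(d)//B3LYP-D3(BJ)/def2-SVP in the gas phase, in electronic energy, above the reactant at its lowest located minimum. Its counterpart for the overall step is a reaction energy of 0.9 kcal/mol at M06-2X/6-31G(d)//B3LYP-D3(BJ)/def2-SVP in the gas phase, in electronic energy, between the reactant and the product, each at its lowest located minimum. With B3LYP-D3(BJ)/def2-SVP as the reference, M06-2X/6-31G(d)//B3LYP-D3(BJ)/def2-SVP gives a barrier, counted from the reactant at its lowest located minimum, that is 2.1 kcal/mol higher, in electronic energy in the gas phase. The second basis set on these structures brings a 35.7 kcal/mol barrier at M06-2X/6-311+G(d,p)//B3LYP-D3(BJ)/def2-SVP in the gas phase, in electronic energy, above the reactant at its lowest located minimum. For the overall step, the calculation arrives at a reaction energy of 2.1 kcal/mol at M06-2X/6-311+G(d,p)//B3LYP-D3(BJ)/def2-SVP in the gas phase, in electronic energy, between the reactant and the product, each at its lowest located minimum. With B3LYP-D3(BJ)/def2-SVP as the reference, M06-2X/6-311+G(d,p)//B3LYP-D3(BJ)/def2-SVP gives a barrier, counted from the reactant at its lowest located minimum, that is 2.4 kcal/mol higher, in electronic energy in the gas phase.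

The remaining level assigns the saddle point a 29.1 kcal/mol barrier at PBE0-D3(BJ)/def2-SVP//B3LYP-D3(BJ)/def2-SVP in the gas phase, in electronic energy, above the reactant at its lowest located minimum. The overall step there has a reaction energy of -2.6 kcal/mol at PBE0-D3(BJ)/def2-SVP//B3LYP-D3(BJ)/def2-SVP in the gas phase, in electronic energy, between the reactant and the product, each at its lowest located minimum. With B3LYP-D3(BJ)/def2-SVP as the reference, PBE0-D3(BJ)/def2-SVP//B3LYP-D3(BJ)/def2-SVP gives a barrier, counted from the reactant at its lowest located minimum, that is 4.2 kcal/mol lower, in electronic energy in the gas phase. Outside that comparison, ωB97M-V/def2-TZVP, which benchmarks usually find more accurate, gives this step a barrier of 28.0 kcal/mol and a reaction energy of -11.5 kcal/mol on the same geometries.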